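`C[C:3]#[C:5]C.C1CC1O[BH:9]OC1CC1`

C3-B9 and C5-H9 have to be made and B9-H9 has to be broken in `C[C:3]#[C:5]C.C1CC1O[BH:9]OC1CC1>>C/[C:3](=[CH:5]\C)[B:9](OC1CC1)OC1CC1`. The step drawn here, read from left to right, is a hydroboration of an alkyne by a free monomeric borane, boron and hydrogen adding to one side over four centres. Two molecules stand on the left. One is a small alkyne, a row of four carbons with the triple bond C3-C5 in the middle and a methyl group on each of its ends. C3 and C5 are alike as drawn, so swapping them gives the same connectivity. The other molecule is a borane: boron atom B9 carries one hydrogen, H9, and two oxygen atoms, and each oxygen is capped by a cyclopropyl group, a ring of three carbons. One molecule stands on the right, an alkene with boron on one of its two double-bonded carbons. C3-B9 forms at one end of the alkyne and C5-H9 forms at the other, so each of these carbons takes on one new partner. B9-H9 is lost, and boron ends up with a carbon where it had a hydrogen. C3-C5 is drawn triple on the left and double on the right. The drawn product also has a defined geometry: B9 and H9 stand on the same side of C3-C5, and the two methyl groups stand on the opposite side. A reaction energy here is the product side's energy less the reactant side's, taken between the separate, relaxed molecules of the two sides; a single level serves throughout, B3LYP-D3(BJ)/def2-SVP in the gas phase, for geometries and harmonic frequencies too; in this class two molecules become one; each species counts as an ideal gas at 1 atm, 298.15 K. This step's reaction energy: -44.3 kcal/mol in electronic energy, -28.0 kcal/mol in free energy; the correction is +16.3 kcal/mol. The entropy term alone comes to +13.2 kcal/mol: the product is one molecule where two moved and turned freely, and that motion is now vibration; the remaining +3.1 kcal/mol of the correction comes from zero-point energy and thermal enthalpy. For the 22,021 computed steps of whatever class in which two molecules become one, the largest with 28 non-hydrogen atoms, the median of the corrections is +18.1 kcal/mol and four in five fall between +16.1 kcal/mol and +19.7 kcal/mol; so a step of no known class is estimated by its electronic reaction energy plus 18.1 kcal/mol, with 2.0 kcal/mol as the margin. That margin comes from the classes counted, most of them cycloadditions, and does not hold for every class: many steps that join two molecules add only about 15 kcal/mol. In this one class 104 steps are counted: median correction +15.4 kcal/mol, four fifths of them between +13.8 kcal/mol and +16.6 kcal/mol; this step's own correction lies inside that range. The class's rule gives a further step's reaction energy in free energy as its electronic reaction energy plus 15.4 kcal/mol, give or take 1.6 kcal/mol, as far as that range reaches from the median; a margin here is on the correction alone, not on the reaction energy's own accuracy. For this step the count of molecules alone leads to -26.2 kcal/mol, the calculation to -28.0 kcal/mol: a gap of 1.8 kcal/mol, inside the count's margin of 2.0 kcal/mol. The class's rule on this step: -44.3 kcal/mol plus 15.4 kcal/mol gives -28.9 kcal/mol, 0.9 kcal/mol from the computed -28.0 kcal/mol, inside the class's margin of 1.6 kcal/mol; of the two the class's rule lands nearer.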